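Take the step as drawn: `Oc1ccc(NC(=O)COc2cc([c:4]cc2C(C)(C)C)OC[CH:1]=[CH2:7])cc1>>c1(OCC(Nc2ccc(cc2)O)=O)c(C(C)(C)C)c[c:4]2c(c1)OC[C@H:1]2[CH2:7]`. What sits on the reacting atoms? C4 is a ring carbon with an open valence and no hydrogen. One of its ring neighbours carries a hydrogen, and the other carries the ether oxygen of the allyl group. The tert-butyl group stands on the ring carbon beyond that hydrogen-bearing neighbour. C1 carries one hydrogen and the methylene group joined to that oxygen, and it is double-bonded to C7, a terminal methylene carbon. Which bonds have to change? C1-C4 forms and C7-C1 turns into a single bond. Read left to right, the step is a five-membered ring closure by an aryl radical onto an allyl group.

What should this cost? The forecaster reasoned that the aryl radical would be very reactive. It reasoned that turning the alkene pi bond into a carbon-carbon sigma bond would release much energy, so the transition state should be early. The forecaster expected the main costs to be lost freedom in the tether and rotation of the allyl group. The forecaster judged the tert-butyl group, the second ether and the amide side chain too remote to matter. An early transition state should have a long forming bond, and the forecaster thought the constraint of the ring would pull the atoms somewhat closer than in an intermolecular case.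

What separates the two carbons at the transition state? The optimised structure has C1-C4 at 2.31 Å in the transition structure. The forecast of 2.27 Å for C1-C4 came out 0.04 Å too short. And what of the double bond? For this bond the calculation finds C7-C1 at 1.32 Å at the path's start, C7-C1 at 1.34 Å in the transition state and C7-C1 at 1.48 Å at the product end of the path.

How high is the climb? The measure is gas-phase electronic energy, from the starting minimum. The energies and coordinates are those of OrbMol v2, which is a neural network potential. The step needs a 2.8 kcal/mol barrier. The blind forecast of 5.0 kcal/mol for the barrier came out 2.2 kcal/mol too high. And the energy of the whole step? It comes out as a reaction energy of -34.1 kcal/mol between the minima at either end. The barrier comes from a single initial conformer. The potential aims to copy ωB97M-V in def2-TZVPD.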